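`C[S@@:8]([CH2:9][C:5](C(=O)C(F)(F)F)=[CH2:1])=[O:4]>>C[S:8][O:4][CH2:1][C:5](C(=O)C(F)(F)F)=[CH2:9]`

`C[S@:8]([CH2:9][C:5](C=O)=[CH2:1])=[O:4]>>C[S:8][O:4][CH2:1][C:5](C=O)=[CH2:9]`

Read from left to right, both reactions drawn here are of one class: each is a [2,3]-sigmatropic rearrangement of an allylic sulfoxide or selenoxide (the Mislow-Evans type).

The single change between the two structures is the acyl group on C5: a trifluoroacetyl group in the trifluoroacetyl member, a formyl group in the formyl member. The rest of the two reactants is the same. Each is a methyl sulfoxide in which S8 carries a methyl group, the oxygen O4 and the methylene carbon C9. C9 is bonded to C5, and C5 is joined by a double bond to the terminal methylene carbon C1, so the sulfur stands on an allyl unit whose central carbon bears the acyl group. In both reactions the C1-O4 bond forms and the C9-S8 bond breaks. C1-C5 drops to a single bond, C5-C9 rises to a double bond, and S8-O4 drops to a single bond. The changed group therefore sits next to the atoms that gain or lose a bond: C5 keeps its three neighbours, and two of them are C1 and C9. Each product is a methyl sulfenate ester, with O4 bridging S8 and C1, the acyl group still on C5, and C9 as the new terminal methylene carbon.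

A gap is called only where it is larger than 1.0 kcal/mol; for either member a barrier is the height above the reactant at its lowest located minimum; the kind of energy and the medium stay the same throughout: electronic energy, in the gas phase; the energies at both levels rest on the geometries optimised at B3LYP-D3(BJ)/def2-SVP.

The trifluoroacetyl member comes to a barrier of 10.3 kcal/mol at B3LYP/def2-SVP, the formyl member to one of 13.2 kcal/mol, a gap of 2.9 kcal/mol with the trifluoroacetyl member as the lower.

At B3LYP-D3(BJ)/def2-SVP the barrier is 11.2 kcal/mol for the trifluoroacetyl member and 13.2 kcal/mol for the formyl member; between the two lies a gap of 2.0 kcal/mol, the trifluoroacetyl member being the lower.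

The trifluoroacetyl member's barrier moves by +0.9 kcal/mol from B3LYP/def2-SVP to B3LYP-D3(BJ)/def2-SVP, the formyl member's by 0.0 kcal/mol; the formyl member's barrier less the trifluoroacetyl member's makes a gap of +2.9 kcal/mol before the change and of +2.0 kcal/mol after, a move of 0.9 kcal/mol.

Across 156 counted pairs of 125 reactions in this class, by size, the median move is 0.9 kcal/mol for a barrier and 0.5 kcal/mol for a gap, and eight gaps of ten move by 1.6 kcal/mol or less; counted over the 88 pairs whose gap is called at B3LYP/def2-SVP: the same order at B3LYP-D3(BJ)/def2-SVP in 72, the other order in none, too close to call in 16; the count takes in this pair too.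

When a further pair of the class is taken up, the gap at B3LYP/def2-SVP carries over to B3LYP-D3(BJ)/def2-SVP as it is, within 1.6 kcal/mol in eight cases of ten; a single barrier moves further, though by less than twice as much: 0.9 kcal/mol in the median against 0.5 kcal/mol; these numbers leave aside how near either level comes to the truth.

Here the gap moves by 0.9 kcal/mol, which is within the allowance of 1.6 kcal/mol; and the order stands: the lower barrier is the trifluoroacetyl member's at B3LYP/def2-SVP and at B3LYP-D3(BJ)/def2-SVP.

How often such an estimate holds was counted on some computed cases of the class; for further cases it may hold less often.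

A basis as small as def2-SVP describes oxidised sulfur poorly. The barriers are better taken from ωB97M-V/def2-TZVP, which on the same geometries gives 24.2 kcal/mol for the formyl member and 19.8 kcal/mol for the trifluoroacetyl member.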